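How high is the barrier of this single step, with one molecule on the left and nothing else taking part? The step as drawn: `[CH3:8][C:2]([O:1][C:9](N(C(=S)OC)C[C@H]1CN(C(O1)=O)c1ccc(N2CCNN(CC2)C(NOC)=O)c(c1)F)=[O:4])(C)C>>c1cc(c(cc1N1C(O[C@@H](CN(C(OC)=S)[C:9]([OH:4])=[O:1])C1)=O)F)N1CCNN(C(NOC)=O)CC1.C[C:2](C)=[CH2:8]`

Read left to right, the step is a loss of isobutene from a tert-butyl carbamate.

Start with the left side. C9 carries O4 through a double bond and O1 through a single bond, and it sits on a nitrogen that also bears a thiocarbonyl group with a methoxy group on it. O1 is joined to C2, a carbon with two methyl groups and C8, a third methyl carbon that holds H8. One bond has to form, O4-H8. Two have to break, O1-C2 and C8-H8. On the right side, C9-O4 becomes a single bond, C9-O1 rises to a double bond, and C2-C8 rises to a double bond.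

A note for the bond numbers below: bond orders are of Wiberg's kind, taken from GFN2-xTB.

The open questions are plain ones. At the transition state, does H8 sit nearer to C8 or to O4? How far has O1-C2 opened? What has happened around C9?

For comparison, the reactant has O1-C2 at 1.47 Å at the reactant end and a C8-H8 distance of 1.09 Å at the start of the path. The product has an O4-H8 length of 0.98 Å in the path's last minimum. The saddle point shows O4-H8 measuring 1.43 Å and O1-C2 at 2.26 Å and C8-H8 at 1.25 Å. Its bonds to H8 carry a bond order of 0.55 for C8-H8 and a bond order of 0.26 for O4-H8, beside a bond order of 0.14 for O1-C2. Around C9 the computation yields a bond order of 1.39 for C9-O4 and a bond order of 1.53 for C9-O1. The carbons of the departing fragment show a bond order of 1.38 for C2-C8.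

Now the cost of reaching that structure.

OrbMol v2 (a neural network potential) produced the structures and energies. The potential stands in for ωB97M-V/def2-TZVPD. The electronic energies were corrected by a small network trained on related steps at the potential's target DFT level.

For the energies, barriers start from the reactant-side minimum, in gas-phase free energy (Grimme's treatment of low modes, at 298 K and 1 atm).

The opening question gets its answer in a barrier that comes to 33.9 kcal/mol. And where does the step finish? The calculation closes it with a reaction energy that comes to 9.4 kcal/mol, between the path's two minima, where the products lie together as one complex. One starting conformer stands behind the barrier. Thermal terms stem from the potential without the correction.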